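How far is the barrier of this step corrected, and what margin do I keep on a further step like it?

Begin with the ring of atoms in which the bonds change, a ring of six reacting atoms at the saddle point of this reaction: `CN1[C:2](C)([CH3:5])[C@H:3]1[CH3:1]>>CN([C:2](C)=[CH2:5])[CH:3]=[CH2:1].[H][H]`. In this step a hydrogen-hydrogen bond forms, a carbon-carbon bond breaks, two carbon-hydrogen bonds break and two carbon-carbon single bonds become double bonds; the steps of its class, steps that start from one molecule, taken from two public data sets and computed anew, all share this pattern of bonds between the same elements. The class takes in which changing bonds share an atom and leaves out all else in a structure; in size the members go up to 8 non-hydrogen atoms.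

The six reacting atoms are H1, C1, C3, C2, C5 and H5, in that order round the ring at the saddle point. The reactant holds a three-membered ring of the nitrogen, C2 and C3, and the nitrogen bears a methyl group. C2 bears two methyl groups, one of them C5, and C3 bears one hydrogen and the methyl group C1. H1 is bonded to C1 and H5 to C5. C3-C2 breaks, and the three-membered ring opens. C1-H1 and C5-H5 break as well, and H1-H5 forms, which makes the hydrogen molecule of the second product. The other product has no ring: C1-C3 rises to a double bond, and C2-C5 rises to a double bond. C1 and C5 are now methylene ends, C3 bears one hydrogen, and C2 bears a methyl group.

In this class one molecule passes through the saddle point; its barriers here are measured from the minimum at the reactant end of the path, at B3LYP-D3(BJ)/def2-SVP, gas phase, on that level's own geometries and harmonic frequencies. Zero-point energy is what a molecule's vibrations keep at absolute zero; a barrier takes in its change from starting point to saddle point. The electronic barrier of this step, 68.9 kcal/mol, becomes 63.4 kcal/mol with zero-point energy: the correction amounts to -5.5 kcal/mol. -7.0 kcal/mol is the median correction over 32 of the class's steps, and -7.8 kcal/mol to -5.8 kcal/mol holds four in five of them; the step told here lies over that range. Taking 7.0 kcal/mol off the electronic barrier of each of these steps gave the one with zero-point energy to within 1.2 kcal/mol in at least four cases in five: the margin to keep. What the median correction gives here, 61.9 kcal/mol, misses the computed 63.4 kcal/mol by 1.5 kcal/mol: outside the margin. On the same geometries the more reliable ωB97M-V/def2-TZVP gives this step an electronic barrier of 77.5 kcal/mol.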